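In the reactant `C[C:6](=[O:9])[O:1][C@@H:7]([CH2:5]C(F)(F)F)C(C)=O`, C7 carries one hydrogen, the acetate oxygen O1 and an acetyl group. Its neighbour C5 is a methylene carbon bearing the trifluoromethyl group. The acetate carbonyl oxygen O9 is the atom that receives H5 from C5.

With labels, the step is `CC(=O)[C@@H:7]([O:1][C:6](C)=[O:9])[CH2:5]C(F)(F)F>>C[C:6]([OH:9])=[O:1].CC(=O)/[CH:7]=[CH:5]/C(F)(F)F`.

As drawn, from left to right, this step is an ester pyrolysis (syn elimination of an acid from a carboxylic or carbonic ester).

The drawing fixes the bookkeeping. The bonds H5-C5 and C7-O1 break, and H5-O9 forms. C5-C7 rises to a double bond, O1-C6 rises to a double bond, and C6-O9 drops to a single bond. At the transition state the reacting atoms form a ring of six atoms. Its shape is s-cis: the non-reacting carbonyl group on C7 has its oxygen on the same side of its bond to C7 as the forming double bond C5-C7.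

The forecaster pictured a single cyclic event with partial positive character at C7 and partial negative character at C5. It reasoned that the carbonyl on C7 would conjugate with the developing double bond. The forecaster argued that the trifluoromethyl group would make H5 more acidic and would stabilise the negative character at C5. Both effects should bring the barrier below that of a plain alkyl acetate. The forecaster reasoned that trading a carbon-oxygen bond and a carbon-hydrogen bond for a carbon-carbon pi bond and an oxygen-hydrogen bond would cost energy. Conjugation with the ketone was expected to reduce that cost and leave the step unfavourable.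

For the numbers that follow, energies are given in electronic energy at ωB97M-V/def2-TZVP//B3LYP-D3(BJ)/def2-SVP in the gas phase and a barrier is counted from the reactant at its lowest located minimum, unless something else is named.

The calculation arrives at a barrier of 50.8 kcal/mol at ωB97M-V/def2-TZVP//B3LYP-D3(BJ)/def2-SVP in the gas phase, in electronic energy, above the reactant at its lowest located minimum.

The blind forecast of 43.0 kcal/mol for the barrier in electronic energy above the reactant at its lowest located minimum at ωB97M-V/def2-TZVP//B3LYP-D3(BJ)/def2-SVP in the gas phase was 7.8 kcal/mol too low.

The minimum at the reactant end of the path is a second starting point, and the count from there yields a barrier of 50.4 kcal/mol at ωB97M-V/def2-TZVP//B3LYP-D3(BJ)/def2-SVP in the gas phase, in electronic energy, above the minimum at the reactant end of the path.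

Turning to the level of theory, one set of structures, the saddle point and the minima on both sides as optimised at B3LYP-D3(BJ)/def2-SVP, gives a barrier in electronic energy above the reactant at its lowest located minimum in the gas phase of 46.6 kcal/mol at B3LYP-D3(BJ)/def2-SVP, 53.4 kcal/mol at M06-2X/6-311+G(d,p), 50.1 kcal/mol at ωB97X-D/def2-TZVP and 50.8 kcal/mol at ωB97M-V/def2-TZVP. Against the level of the geometries, from B3LYP-D3(BJ)/def2-SVP to M06-2X/6-311+G(d,p)//B3LYP-D3(BJ)/def2-SVP the barrier, counted from the reactant at its lowest located minimum, rises by 6.8 kcal/mol; both barriers are in electronic energy in the gas phase. Likewise, from B3LYP-D3(BJ)/def2-SVP to ωB97X-D/def2-TZVP//B3LYP-D3(BJ)/def2-SVP the barrier, counted from the reactant at its lowest located minimum, rises by 3.5 kcal/mol; both barriers are in electronic energy in the gas phase.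

The path ends with a 9.8 kcal/mol reaction energy at ωB97M-V/def2-TZVP//B3LYP-D3(BJ)/def2-SVP in the gas phase, in electronic energy, between the minima at the two ends of the path. The same two ends show an 8.5 kcal/mol reaction energy at B3LYP-D3(BJ)/def2-SVP in the gas phase, in electronic energy, between the minima at the two ends of the path. The separate molecules show a 19.8 kcal/mol reaction energy at ωB97M-V/def2-TZVP//B3LYP-D3(BJ)/def2-SVP in the gas phase, in electronic energy, between the separate, relaxed molecules of the two sides.

The blind forecast of 9.0 kcal/mol for the reaction energy in electronic energy between the separate, relaxed molecules of the two sides at ωB97M-V/def2-TZVP//B3LYP-D3(BJ)/def2-SVP in the gas phase was 10.8 kcal/mol too low.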